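`[CH:8]#[CH:1].COC(=O)c1ccc([S:7][OH:3])cc1>>COC(=O)c1ccc([S@:7]([CH:1]=[CH2:8])=[O:3])cc1`

`[CH:8]#[CH:1].C[S:7][OH:3]>>C[S@:7]([CH:1]=[CH2:8])=[O:3]`

The two reactions drawn here belong to one class: read from left to right, each is a syn addition of a sulfenic acid to an alkyne over five centres, giving the vinyl sulfoxide.

One group on sulfur is the single change between the two drawings: the 4-(methoxycarbonyl)phenyl member has a benzene ring there, with the ester group para to sulfur, and the methyl member has a methyl group in that spot. Either group is bonded directly to S7, an atom that gains a bond in the reaction. The alkyne partner is the same in both members: a two-carbon molecule, C1 and C8 joined by a triple bond, with one hydrogen on each carbon. Each sulfenic acid has S7 bonded to its group and to O3, and O3 carries H3. The five reacting atoms are C1, C8, S7, O3 and H3. The C1-S7 bond forms, the C8-H3 bond forms and the O3-H3 bond breaks. C8-C1 is drawn as a triple bond in the alkyne and as a double bond in the product. The sulfur-oxygen link is drawn single in the acid and double in the product. Each product is a vinyl sulfoxide: S7 holds its group, O3 and the vinyl group through C1, and C8 is the methylene end, carrying the former H3.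

All barriers here are electronic energies in the gas phase; the energies at both levels rest on the geometries optimised at B3LYP-D3(BJ)/def2-SVP; a barrier means, for both members, the height above the separated molecules; at 1.0 kcal/mol or less a gap counts as too close to call.

The 4-(methoxycarbonyl)phenyl member comes to a barrier of 14.6 kcal/mol at M06-2X/def2-TZVP, the methyl member to one of 13.3 kcal/mol; the methyl member's is the lower by 1.3 kcal/mol.

At ωB97M-V/def2-TZVP the barrier is 13.9 kcal/mol for the 4-(methoxycarbonyl)phenyl member and 13.1 kcal/mol for the methyl member; the gap, 0.8 kcal/mol, is too close to call.

From M06-2X/def2-TZVP to ωB97M-V/def2-TZVP the 4-(methoxycarbonyl)phenyl member's barrier moves by -0.7 kcal/mol and the methyl member's by -0.2 kcal/mol; the methyl member's barrier less the 4-(methoxycarbonyl)phenyl member's makes a gap of -1.3 kcal/mol before the change and of -0.8 kcal/mol after, a move of 0.5 kcal/mol.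

Taking the counted pairs of the class together, 217 pairs of 172 reactions, the median size of a barrier's move is 0.7 kcal/mol, that of a gap's move 0.2 kcal/mol; 0.4 kcal/mol or less holds for eight of ten gaps; counted over the 104 pairs whose gap is called at M06-2X/def2-TZVP: the same order at ωB97M-V/def2-TZVP in 95, the other order in none, too close to call in 9; this pair is one of those counted.

When a further pair of the class is taken up, take the gap at M06-2X/def2-TZVP as the estimate of the gap at ωB97M-V/def2-TZVP, usually to within 0.4 kcal/mol; a single barrier is another matter: its median move, 0.7 kcal/mol, is at least twice the gap's, 0.2 kcal/mol; these numbers leave aside how near either level comes to the truth.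

For this pair the gap's move is 0.5 kcal/mol: beyond the 0.4 kcal/mol of eight in ten; the pair's order, called at M06-2X/def2-TZVP, comes too close to call at ωB97M-V/def2-TZVP.

How often such an estimate holds was counted on some computed cases of the class; for further cases it may hold less often.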